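All the forecaster could see were the drawings of the two molecules, the list of bonds that change, the level, the medium and the question asked. Not one number of the calculation was in view. Partner A is `C[C:8](Cl)=[C:1]=O`, which bears C1 and C8, and partner B is `CCC[CH:7]=[O:2]`, which bears O2 and C7. In partner A, C8 carries a chlorine and a methyl group and is double-bonded to C1, and C1 in turn carries a doubly bonded oxygen. In partner B, C7 carries a propyl chain and a hydrogen and is double-bonded to O2. The drawn product holds a four-membered ring with one oxygen in it. On the way there, C8-C7 is a new bond and C1-O2 is a new bond, while C8-C1 drops to a single bond and C7-O2 drops to a single bond.

From these drawings the forecaster reasoned that C1 would be the electrophilic carbon of partner A. The forecaster thought C8 would be the nucleophilic end of that molecule. It reasoned that O2 would be the nucleophilic end of partner B and that C7 would be the electrophilic end. It thought the chlorine on C8 would make C1 more electrophilic and would help the attack of O2. The forecaster thought O2 would still be a weak nucleophile and that the lack of any catalyst would keep the barrier up. At the transition state the forecaster expected the carbon-oxygen contact to be the tight one and the carbon-carbon contact to stay long and weak. The forecaster concluded that averaging the two contacts would place the transition state at a central point of the path.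

Now the calculation. Taken from the two molecules to the ring, the path runs in one stage. The saddle point on that path has a single imaginary frequency of 320i cm-1. Of the stretching of the two forming bonds in the imaginary mode, C1-O2 makes up 80%.

How high is the climb? For the energies that come next, unless something else is named, an energy here is an electronic energy at ωB97M-V/def2-TZVP on geometries from B3LYP-D3(BJ)/def2-SVP in the gas phase, and a barrier is counted from the separated molecules. Across the methods tried, the barrier in electronic energy above the separated molecules in the gas phase, always with the saddle point and the minima on both sides as optimised at B3LYP-D3(BJ)/def2-SVP, comes to 16.6 kcal/mol at B3LYP-D3(BJ)/def2-SVP, 15.6 kcal/mol at B3LYP-D3(BJ)/6-31G(d), 19.3 kcal/mol at B3LYP-D3(BJ)/def2-TZVP, 21.9 kcal/mol at ωB97X-D/6-311+G(d,p) and 20.9 kcal/mol at ωB97M-V/def2-TZVP. The blind forecast of 28.0 kcal/mol for the barrier in electronic energy above the separated molecules at ωB97M-V/def2-TZVP//B3LYP-D3(BJ)/def2-SVP in the gas phase came out 7.1 kcal/mol too high. Solvent is the next thing to try. Going from the gas phase to the SMD (solvation model based on density) continuum model of toluene at B3LYP-D3(BJ)/def2-SVP, in electronic energy, lowers the barrier, counted from the separated molecules, by 1.1 kcal/mol. Going from the gas phase to the SMD (solvation model based on density) continuum model of acetonitrile at B3LYP-D3(BJ)/def2-SVP, in electronic energy, lowers the barrier, counted from the separated molecules, by 2.8 kcal/mol. Counting through to the finished ring, the step has a reaction energy of -39.4 kcal/mol in electronic energy between the separate, relaxed molecules of the two sides at ωB97M-V/def2-TZVP//B3LYP-D3(BJ)/def2-SVP in the gas phase.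

Next comes the cost of getting the two partners into their saddle-point shapes. The electronic distortion energy of partner B at B3LYP-D3(BJ)/def2-SVP in the gas phase, 6.1 kcal/mol, is smaller than that of partner A, 24.7 kcal/mol. Set against that stands an electronic interaction energy of -14.1 kcal/mol between the two distorted partners at the transition state at B3LYP-D3(BJ)/def2-SVP in the gas phase.

Bond orders and charges need a convention of their own: the charges are IAO charges and the bond orders are of Wiberg's kind, in the IAO basis, at B3LYP-D3(BJ)/def2-SVP. How much charge passes between the partners? Partner A has taken up 0.13 e of charge at the transition state, and partner B has given up 0.13 e of charge at the transition state.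

Now the lengths of the new bonds, carbon-carbon to begin with. The ring ends up with a C8-C7 distance of 1.55 Å at the product end of the path, and the saddle point has a C8-C7 distance of 2.53 Å at the transition state. The forecast of 2.35 Å for C8-C7 came out 0.18 Å too short. The carbon-oxygen bond comes to a C1-O2 distance of 1.36 Å at the product end of the path, and the saddle point has a C1-O2 distance of 1.67 Å at the transition state. The forecast of 1.85 Å for C1-O2 came out 0.18 Å too long.

How far have the bonds come? The two new bonds show a C8-C7 bond order of 0.23 and a C1-O2 bond order of 0.54. The two old double bonds stand at a C8-C1 bond order of 1.35 and a C7-O2 bond order of 1.44. Counted as a share of the whole change, C8-C7 has made 24% of its change in bond order, and C1-O2 has made 50% of its change in bond order. On average the two forming bonds stand at 37% of their change in bond order. As for where the saddle point sits on the path, the blind forecast that the transition state would be central does not hold: the saddle point is early.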